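In `C[CH:4]=[N+:6]=[N-:9]` the carbon C4 carries a methyl group and one hydrogen, and it stands at the end of a chain of three atoms, C4, N6 and N9, joined by two double bonds. The formal positive charge stands on the inner nitrogen N6 and the formal negative charge on the terminal nitrogen N9. In `C/[CH:2]=[N:1]/c1ccc(F)cc1` the carbon C2 carries a methyl group and one hydrogen, and its double bond runs to N1, which carries a phenyl ring with a fluorine atom para to that nitrogen. The methyl group and the aryl ring are drawn on opposite sides of the C2-N1 double bond. The right-hand side of the reaction is `C[C@H:4]1[N:6]=[N:9][N:1](c2ccc(F)cc2)[C@H:2]1C`. As drawn, from left to right, this step is a 1,3-dipolar cycloaddition of a diazo compound to an imine.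

Two bonds form in this step, C4-C2 and N9-N1, and each joins an atom of the diazo compound to an atom of the imine. Carbon meets carbon at one end, and the terminal nitrogen N9 meets the imine nitrogen N1 at the other. C4-N6 drops to a single bond, and C2-N1 drops to a single bond. N6 and N9 are drawn doubly bonded on both sides of the arrow. No bond of the aryl ring or of either methyl group changes. At the saddle point the reacting atoms C4, N6, N9, N1 and C2 form a ring of five atoms.

The product holds a new ring of five atoms, closed by C4-C2 and N9-N1, and the formal charges of the diazo compound are absent from it. In that ring C4 and C2 are neighbouring stereocentres, each bearing its methyl group and a hydrogen, N1 bears the aryl ring, and N6 and N9 carry no hydrogen.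

Electronic energies in the gas phase, barriers from the separated molecules; both levels on geometries from B3LYP-D3(BJ)/def2-SVP. At B3LYP-D3(BJ)/def2-SVP this step's barrier is 12.3 kcal/mol, at ωB97M-V/def2-TZVP 15.7 kcal/mol: a move by +3.4 kcal/mol. Among the 54 steps of its class computed alike the median move is +3.2 kcal/mol; between +2.0 kcal/mol and +4.2 kcal/mol lie eight of ten: this step lies inside that span. The barrier at B3LYP-D3(BJ)/def2-SVP with the class's median added came within 1.2 kcal/mol of the barrier at ωB97M-V/def2-TZVP in eight of ten or more of these steps: allow for as much on a next step of the class. On this step itself 12.3 kcal/mol with the median added gives 15.5 kcal/mol, 0.2 kcal/mol from the 15.7 kcal/mol at ωB97M-V/def2-TZVP: within that allowance; with nothing added the two barriers lie 3.4 kcal/mol apart; this step is one of the 54 steps counted.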